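`C[C:4]1(C)[CH:6]=[C:3](c2ccco2)[CH:5]=[CH:8][S:7]1>>C[C:4](C)=[CH:6]/[C:3](c1ccco1)=[CH:5]\[CH:8]=[S:7]`

`C[C:4]1(C)[CH:6]=[C:3](c2cc(F)cc(F)c2)[CH:5]=[CH:8][S:7]1>>C[C:4](C)=[CH:6]/[C:3](c1cc(F)cc(F)c1)=[CH:5]\[CH:8]=[S:7]`

Taken from left to right as drawn, each of the two reactions is a six-electron ring opening of a 2H-thiopyran, in which the bond from sulfur to the saturated ring carbon breaks, to an open-chain thiocarbonyl compound with a cis middle double bond.

The single change between the two structures is the group on C3: the 2-furyl member carries a 2-furyl group there, the 3,5-difluorophenyl member a 3,5-difluorophenyl group. On the left-hand side of each reaction stands a six-membered ring with one sulfur atom in it. Read round that ring, the atoms are S7, C4, C6, C3, C5 and C8, with C8 joined back to S7. C4 carries two methyl groups, and the ring's double bonds are C6-C3 and C5-C8. On the right-hand side stands an open chain, its atoms in the order C4, C6, C3, C5, C8, S7, with sulfur at one end and the two methyl groups on C4 at the other. S7-C4 breaks. S7-C8 rises to a double bond. C4-C6 rises to a double bond. C3-C5 rises to a double bond. C6-C3 drops to a single bond. C5-C8 drops to a single bond. The changed group sits on C3 on both sides, so it sits on an atom whose bonds change: C3 has its double bond to C6 on the left-hand side and its double bond to C5 on the right-hand side. The bond that breaks lies further off: C6 stands between C3 and C4, and C5 and C8 stand between C3 and S7.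

One definition serves both members: right-hand side less left-hand side, taken between the reactant and the product, each at its lowest located minimum; a difference of 1.0 kcal/mol or less is too close to call; above that, the lower reaction energy is the more negative or less positive one; only the kind of energy changes; level and medium stay B3LYP-D3(BJ)/def2-SVP and the gas phase; reactants and products keep the structures optimised at B3LYP-D3(BJ)/def2-SVP, where their harmonic frequencies are computed as well; each free energy is that of ideal gases at 1 atm and 298.15 K.

In electronic energy the 2-furyl member shows a reaction energy of 11.6 kcal/mol, the 3,5-difluorophenyl member one of 13.2 kcal/mol; the 2-furyl member's reaction energy is the lower of the two, by 1.6 kcal/mol.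

The reaction energies in free energy are 9.1 kcal/mol (the 2-furyl member) and 10.7 kcal/mol (the 3,5-difluorophenyl member), so that the 2-furyl member lies 1.6 kcal/mol lower.

On paper, the 3,5-difluorophenyl member's reaction forwards and the 2-furyl member's backwards add up to an exchange, whose energy is the 3,5-difluorophenyl member's reaction energy less the 2-furyl member's.

The 2-furyl member's reaction energy shifts by -2.5 kcal/mol between electronic energy and free energy; the 3,5-difluorophenyl member's shifts by -2.5 kcal/mol: the difference stays at +1.6 kcal/mol, the same to the tenth.

From 205 reactions of this class 222 pairs were formed and counted: this change of the kind of energy shifts a reaction energy by 2.8 kcal/mol and the difference within a pair by 0.3 kcal/mol, median sizes; in eight pairs out of ten the difference changes by at most 0.6 kcal/mol; 181 pairs can be ranked in electronic energy, and in free energy the ranking is unchanged in 171, reversed in none and lost, as too close, in 10; the pairs counted for the class include this pair.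

In the case of one more pair from this class, the difference in electronic energy serves as the estimate in free energy, to within 0.6 kcal/mol eight times out of ten; the lower member stays the lower in 171 of 181 pairs that can be ranked; a difference changes by 0.3 kcal/mol in the median, a reaction energy on its own shifts by 2.8 kcal/mol: at least twice as much; what is measured is the change of the kind of energy, not the error of the harmonic treatment.

In this pair the difference is the same to the tenth at both settings, within the rule's 0.6 kcal/mol; the 2-furyl member stays the lower member, in electronic energy and in free energy.

How often such an estimate holds was counted on some computed cases of the class; for further cases it may hold less often.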